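At the reactant end of the path every bond stands as drawn on the left of this reaction: `O=c1o[cH:2][c:6](C(F)(F)F)[cH:3][cH:5]1.CS[C:9]#[CH:8]>>CS[C:9]1=[CH:8][C@H:5]2C(=O)O[C@@H:2]1[C:6](C(F)(F)F)=[CH:3]2`.

The step drawn here, read from left to right, is a Diels-Alder reaction of a 2-pyrone with an alkyne.

The ring partner `O=c1[cH:5][cH:3][c:6](C(F)(F)F)[cH:2]o1` has six ring atoms: five carbons and one oxygen. Going round from the ring oxygen, C2 carries a hydrogen, C6 bears the trifluoromethyl group, C3 and C5 each carry a hydrogen, and C5 is joined to the carbonyl carbon, which closes the ring back to the oxygen. C2 and C5 therefore stand on either side of the carbonyl carbon and ring oxygen, with C6 and C3 between them on the other side. In the alkyne `[CH:8]#[C:9]SC`, C9 bears the methylthio group and C8 carries the terminal hydrogen.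

Two bonds form: C5-C8 and C2-C9. On the right of the drawing, the carbonyl carbon and the ring oxygen make a bridge between C5 and C2, and each of those two carbons has four single bonds. C3-C6 rises to a double bond, while C5-C3 and C6-C2 drop to single bonds. C8-C9 is drawn triple on the left and double on the right. The trifluoromethyl group stays on C6, and the methylthio group stays on C9.

The level is B3LYP-D3(BJ)/def2-SVP in the gas phase and the energies are given in electronic energy, unless something else is named; a barrier is counted from the complex of the two partners. The bond orders are of Wiberg's kind, in the IAO basis and the charges are IAO charges.

What separates C5 from C8, and C2 from C9, on the climb? In the calculation, at 4% of the stretch of the path in which the bonds change the electronic energy at B3LYP-D3(BJ)/def2-SVP in the gas phase is 13.3 kcal/mol above the complex of the two partners, with C5-C8 at 2.59 Å (bond order 0.06), C2-C9 at 2.63 Å (0.06).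

Where does the transition state lie? The transition state lies at 41% of the stretch of the path in which the bonds change. Its height comes out as a barrier of 22.8 kcal/mol in electronic energy above the complex of the two partners at B3LYP-D3(BJ)/def2-SVP in the gas phase. Beside it stands a barrier of 25.6 kcal/mol in electronic energy above the complex of the two partners at ωB97M-V/def2-TZVP//B3LYP-D3(BJ)/def2-SVP in the gas phase. The path runs in one stage.

Do C5-C8 and C2-C9 change together, or one after the other? Along the path C5-C8 and C2-C9 change together.

Now look once more at the atom pairs C5, C8 and C2, C9: at 50% of the stretch of the path in which the bonds change the electronic energy at B3LYP-D3(BJ)/def2-SVP in the gas phase is 21.4 kcal/mol above the complex of the two partners, with C5-C8 at 2.12 Å (bond order 0.46), C2-C9 at 2.14 Å (0.45).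

At 50% of that stretch the path is not yet at its end: the energy there lies 55.7 kcal/mol above the minimum at the product end of the path. The calculation gives a reaction energy in electronic energy between the minima at the two ends of the path at B3LYP-D3(BJ)/def2-SVP in the gas phase that comes to -34.3 kcal/mol.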